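`C1CO[B:2]([CH2:9][C:4]#[CH:6])O1.C=C[CH:8]=[O:5]`

The ring in which the bonds change holds six atoms, B2, O5, C8, C6, C4 and C9, and it arises in the reaction `C1CO[B:2]([CH2:9][C:4]#[CH:6])O1.C=C[CH:8]=[O:5]>>C=C[C@H:8]([CH:6]=[C:4]=[CH2:9])[O:5][B:2]1OCCO1`. As drawn, from left to right, this step is a propargylboration of an aldehyde, in which the far end of the triple bond takes the carbonyl carbon over a ring of six. In `[CH:6]#[C:4][CH2:9][B:2]1OCCO1`, B2 carries C9 and belongs to a five-membered ring with two oxygens and two carbons, and that ring is drawn unchanged on both sides. C9 joins B2 to the triple bond C6-C4. C8 is the carbonyl carbon of `C=C[CH:8]=[O:5]`, and O5 is its oxygen. Reading across the arrow, C6-C8 forms, B2-O5 forms and C9-B2 breaks. C4-C9 rises to a double bond and O5-C8 drops to a single bond. C6-C4 is drawn triple on the left and double on the right, so the product `[CH2:9]=[C:4]=[CH:6][C@@H:8](C=C)[O:5][B:2]1OCCO1` has C6, C4 and C9 in a row, joined by two double bonds, and O5 links C8 to B2.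

That much stands on the drawing alone. How high is the saddle point between these structures? Which kind of energy is quoted, and from which starting point is it counted? One saddle point can carry several correct numbers. Unless something else is named, an energy here is an electronic energy at ωB97M-V/def2-TZVP on geometries from B3LYP-D3(BJ)/def2-SVP in the gas phase and a barrier is counted from the separated molecules. On that footing the step has a barrier that comes to 9.1 kcal/mol above the separated molecules, in electronic energy at ωB97M-V/def2-TZVP//B3LYP-D3(BJ)/def2-SVP in the gas phase.

With zero-point energy included, the calculation finds a barrier that comes to 10.4 kcal/mol above the separated molecules, in electronic energy with zero-point energy at ωB97M-V/def2-TZVP//B3LYP-D3(BJ)/def2-SVP in the gas phase. At B3LYP-D3(BJ)/def2-SVP in the gas phase, electronic energy with zero-point energy in place of electronic energy raises the barrier, counted from the separated molecules, by 1.3 kcal/mol. Enthalpy comes next, with a barrier that comes to 9.1 kcal/mol above the separated molecules, in enthalpy at ωB97M-V/def2-TZVP//B3LYP-D3(BJ)/def2-SVP in the gas phase. At B3LYP-D3(BJ)/def2-SVP in the gas phase, enthalpy in place of electronic energy moves the barrier, counted from the separated molecules, by 0.0 kcal/mol: the two values count as about the same. The next kind is free energy, where the step has a barrier that comes to 25.6 kcal/mol above the separated molecules, in free energy (harmonic, 1 atm) at ωB97M-V/def2-TZVP//B3LYP-D3(BJ)/def2-SVP in the gas phase. At B3LYP-D3(BJ)/def2-SVP in the gas phase, free energy (harmonic, 1 atm) in place of electronic energy raises the barrier, counted from the separated molecules, by 16.5 kcal/mol. A separate treatment of the low modes leads to a barrier that comes to 24.8 kcal/mol above the separated molecules, in free energy (low modes after Grimme, 1 atm) at ωB97M-V/def2-TZVP//B3LYP-D3(BJ)/def2-SVP in the gas phase. The standard state of a dissolved species is the fixed reference concentration at which its free energy is quoted, as a fixed reference pressure serves for a gas. With the reference for dissolved species, the step has a barrier that comes to 23.7 kcal/mol above the separated molecules, in free energy (harmonic, 1 M) at ωB97M-V/def2-TZVP//B3LYP-D3(BJ)/def2-SVP in the gas phase. The low-mode treatment at that same reference leads to a barrier that comes to 22.9 kcal/mol above the separated molecules, in free energy (low modes after Grimme, 1 M) at ωB97M-V/def2-TZVP//B3LYP-D3(BJ)/def2-SVP in the gas phase.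

The starting point is a choice as well. The two molecules form a complex, and the count can begin at that minimum. Counted that way, the electronic energy shows a barrier that comes to 16.3 kcal/mol above the complex of the two partners, in electronic energy at ωB97M-V/def2-TZVP//B3LYP-D3(BJ)/def2-SVP in the gas phase. From the same complex, the free energy shows a barrier that comes to 20.6 kcal/mol above the complex of the two partners, in free energy (harmonic, 1 M) at ωB97M-V/def2-TZVP//B3LYP-D3(BJ)/def2-SVP in the gas phase. How far apart do the two zeros lie at the level of the geometries? Counted from the complex of the two partners the barrier in electronic energy at B3LYP-D3(BJ)/def2-SVP in the gas phase is 10.0 kcal/mol higher than counted from the separated molecules. Keep basis-set superposition in mind: with a double-zeta basis, partners that sit close use each other's basis functions, so the complex and the saddle point both come out a few kcal/mol too low relative to the separated molecules.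

Where does the step lead? The calculation finds a -30.5 kcal/mol reaction energy between the minima at the two ends of the path, in electronic energy at ωB97M-V/def2-TZVP//B3LYP-D3(BJ)/def2-SVP in the gas phase. The path also shows a -31.2 kcal/mol reaction energy between the minima at the two ends of the path, in electronic energy at B3LYP-D3(BJ)/def2-SVP in the gas phase.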